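`c1(c(OC)ccc(c1)[C@H](c1ccc(OC)c([c:9]1)OC[CH:4]=[CH2:6])[C@H](c1cc(O)c(cc1)OC)CO)O`

C4-C9 and C6-C4 are the two bonds that carry this step, drawn as `c1(c(OC)ccc(c1)[C@H](c1ccc(OC)c([c:9]1)OC[CH:4]=[CH2:6])[C@H](c1cc(O)c(cc1)OC)CO)O>>c1c([C@H](c2ccc(OC)c3[c:9]2[C@@H:4](CO3)[CH2:6])[C@H](c2ccc(OC)c(O)c2)CO)ccc(c1O)OC`. C4-C9 forms. C6-C4 falls to a single bond. As drawn, no bond breaks. As drawn, the step is a closure of a five-membered ring by an aryl radical at an allyl group.

In the reactant, C9 is a ring carbon with no substituent. On one side it has the ring carbon that bears the allyloxy oxygen, and on the other the ring carbon that bears the branched side chain, which holds two further aromatic rings and a hydroxymethyl group. A methoxy group sits on the ring carbon next to the allyloxy oxygen. C4 is the inner alkene carbon, bonded to the methylene on oxygen, and C6 is the terminal alkene carbon. The drawing joins C9 to the inner carbon C4. In the product, C6 stands outside the new ring as a methylene group carrying the unpaired electron.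

The drawing leaves two questions open. How far apart are C4 and C9 at the saddle point? And how does C6-C4 at that point compare with the alkene bond of the reactant?

The calculation places C4-C9 at 2.34 Å at the transition state and C6-C4 at 1.34 Å in the transition structure. For comparison, it has C6-C4 at 1.32 Å at the reactant end. Beside these stand C4-C9 at 1.53 Å at the path's product end and C6-C4 at 1.49 Å at the path's end.

How high is the climb, and where does the step finish? For the energies, gas-phase electronic energy is meant, measured from the path's first minimum. The source of the geometries and energies is the neural network potential OrbMol v2. The ring closure has a barrier that comes to 2.5 kcal/mol. The balance of the step is a -35.3 kcal/mol reaction energy from the first minimum to the last. The path was traced from one initial conformer. The potential imitates ωB97M-V in def2-TZVPD.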